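The drawing is `CCC(=O)c1cc[c:4]([O:6][C:3](C)=[S:8])cc1>>CCC(=O)c1cc[c:4]([S:8][C:3](C)=[O:6])cc1`. On the left, C4 is a carbon of the benzene ring, and the ring carbon opposite it carries the ketone with its ethyl group. C4 holds O6, O6 links on to C3, and C3 carries a methyl group and the doubly bonded S8. On the right, S8 sits on the ring and O6 is the doubly bonded atom on C3.

The step drawn here, read from left to right, is a 1,3 shift of an aryl group from oxygen to sulfur in O-aryl thiono compounds.

So C4-S8 forms and C4-O6 breaks. O6-C3 rises to a double bond, and C3-S8 drops to a single bond. That leaves plain questions for the bench chemist. How far is C4 from each of its two neighbours at the saddle point? How far has each bond changed by then? Which atom gives up electrons on the way there? How high is the climb, and where does the step end?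

The reactant has a C4-O6 distance of 1.39 Å at the reactant end of the path. The optimised saddle point has 2.26 Å for C4-S8 and 1.84 Å for C4-O6 at the transition state, and the product has a C4-S8 distance of 1.78 Å at the product end of the path.

The bond orders are of Wiberg's kind, in the IAO basis and the charges are IAO charges, at B3LYP-D3(BJ)/def2-SVP. At the saddle point, C4-S8 has made 54% of its change in bond order at the transition state, and C4-O6 has made 53% of its change in bond order. The calculation finds a synchronicity of 0.99 at the transition state. The two bonds on C3 stand at an O6-C3 bond order of 1.49 at the transition state and a C3-S8 bond order of 1.37. Where does that place the saddle point on the path? This is a central transition state, and along the path the bonds change in one stage.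

Now the electrons. S8 carries a charge of -0.13 e on S8 at the reactant end of the path, against a charge of -0.02 e on S8 at the transition state. O6 carries a charge of -0.28 e on O6 at the reactant end of the path, against a charge of -0.34 e on O6 at the transition state.

Then the cost of the step. Energies are given in electronic energy at ωB97M-V/def2-TZVP//B3LYP-D3(BJ)/def2-SVP in the gas phase and a barrier is counted from the minimum at the reactant end of the path, unless something else is named. The step has a barrier that comes to 41.9 kcal/mol in electronic energy above the minimum at the reactant end of the path at ωB97M-V/def2-TZVP//B3LYP-D3(BJ)/def2-SVP in the gas phase. It ends with a reaction energy of -11.6 kcal/mol in electronic energy between the minima at the two ends of the path at ωB97M-V/def2-TZVP//B3LYP-D3(BJ)/def2-SVP in the gas phase.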